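In `CN(C)C(=O)c1ccc[n:4]c1` the ring nitrogen N4 carries no substituent and has a ring carbon on either side. A dimethylamide group sits on a ring carbon two bonds away from N4. The ring of this molecule counts six atoms, five of them carbon, and every ring carbon but the one with the dimethylamide group bears hydrogen. In `C[CH2:8][Cl:7]` the methylene carbon C8 carries both Cl7 and a methyl group. The whole change is drawn as `CN(C)C(=O)c1ccc[n:4]c1.C[CH2:8][Cl:7]>>CN(C)C(=O)c1ccc[n+:4]([CH2:8]C)c1.[Cl-:7]`. N4-C8 forms and C8-Cl7 breaks, and N4 ends up with the ethyl group and a formal positive charge, beside a chloride ion. The step drawn here, read from left to right, is a Menshutkin-type alkylation of an azine at nitrogen by an alkyl halide.

From these structures alone the forecaster reasoned that the lone pair of N4 would attack C8 from the back and displace chloride. The forecaster thought that the dimethylamide group would make N4 a somewhat poorer nucleophile. The primary carbon C8 was expected to slow the attack only slightly. The forecaster concluded that the chloride leaving group and the deactivated ring would set the height of the barrier. The forecaster pictured a single transition state with no intermediate on the way. The forecaster judged that bond breaking and bond making would run together, with neither clearly ahead. The forecaster reasoned that charge would have to build up on the leaving group, so it expected a late transition state.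

For the numbers that follow, energies are given in electronic energy at B3LYP-D3(BJ)/ma-def2-SVP (with p functions on hydrogen) in a conductor-like polarizable continuum model of acetonitrile, unless something else is named, and a barrier is counted from the complex of the two partners; the geometries were optimised in that medium too. The bond orders are of Wiberg's kind, in the IAO basis.

Where does the transition state lie? The transition state comes at 43% of the stretch of the path in which the bonds change. The blind forecast that the transition state would be late does not hold: judged by how far the bond changes have come at the transition state, 42% on average (under 40% early, over 60% late), the transition state is central; the per cent of the stretch says where it lies on the way, which is another measure.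

How high does the transition state lie? In the calculation the climb comes out as a 23.9 kcal/mol barrier in electronic energy above the complex of the two partners at ωB97M-V/def2-TZVP//B3LYP-D3(BJ)/ma-def2-SVP (with p functions on hydrogen) in a conductor-like polarizable continuum model of acetonitrile. Next to it stands a 17.3 kcal/mol barrier in electronic energy above the complex of the two partners at B3LYP-D3(BJ)/ma-def2-SVP (with p functions on hydrogen) in a conductor-like polarizable continuum model of acetonitrile. The blind forecast of 25.0 kcal/mol for the barrier in electronic energy above the complex of the two partners at B3LYP-D3(BJ)/ma-def2-SVP (with p functions on hydrogen) in a conductor-like polarizable continuum model of acetonitrile came out 7.7 kcal/mol too high.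

The blind forecast that the path would run in one stage holds: the path has a single stage. On the sequence of the bond changes, the forecast that the two bonds would change together along the path is one that the numbers lean against: the bond orders below put the breaking of C8-Cl7 ahead of the forming of N4-C8, though the lead is not wide enough on every measure for a firm call.

The atoms to watch along the path are N4, C8 and Cl7. 50% into the stretch of the path in which the bonds change, the electronic energy at B3LYP-D3(BJ)/ma-def2-SVP (with p functions on hydrogen) in a conductor-like polarizable continuum model of acetonitrile stands at 16.8 kcal/mol above the complex of the two partners; N4-C8 is 2.14 Å long (bond order 0.38), C8-Cl7 is 2.44 Å long (0.36). The bond to look at next is C8-Cl7, with N4-C8 beside it. 99% into that stretch the energy stands at -5.7 kcal/mol; N4-C8 is 1.63 Å long (bond order 0.85), C8-Cl7 is 2.92 Å long (0.03). The point at 99% of that stretch is not the path's end: its energy stands 15.4 kcal/mol above the minimum at the product end of the path. The calculation gives a reaction energy in electronic energy between the minima at the two ends of the path at B3LYP-D3(BJ)/ma-def2-SVP (with p functions on hydrogen) in a conductor-like polarizable continuum model of acetonitrile that comes to -21.1 kcal/mol. On the same geometries the more reliable ωB97M-V/def2-TZVP gives this step a reaction energy of -13.7 kcal/mol.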